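The forecaster of this case could see the drawn structures and the bonds that change, and it saw no number of the calculation. The step as drawn is `Cn1c(N2CC[N@+:6]([CH2:1][CH:9]=[CH2:3])([O-:4])[C@@H](c3cccc(Cl)c3)C2)nc(-c2ccncc2)cc1=O>>Cn1c(nc(cc1=O)-c1ccncc1)N1CC[N:6]([O:4][CH2:3][CH:9]=[CH2:1])[C@@H](c2cccc(Cl)c2)C1`. In the reactant N6 carries a positive formal charge and O4, bonded to it, a negative one; N6 also bears the allyl group through C1. In the product O4 is bonded to C3 and N6 carries no formal charge. C3-O4 forms and C1-N6 breaks, while C9-C1 becomes double and C3-C9 turns into a single bond. The drawings show which atoms are bonded; they show neither the height of a barrier nor the geometry of a transition state. This is a [2,3]-sigmatropic shift of an N-allyl amine oxide.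

The forecaster reasoned that O4 would be a strong nucleophile. It also reasoned that the bond from C1 to the cationic nitrogen would be weak and long. It expected these two features to ease the step and to keep the barrier down. The forecaster judged that the remote ring systems would act only as spectators. For the transition state the forecaster pictured an early structure of somewhat dissociative character. It reasoned that N6 would be a good leaving group and that the allyl fragment would take on delocalised character. It expected C1-N6 to stretch strongly from its length in the reactant. It expected C3-O4 to stay long, since that bond would have to shrink considerably in the product.

The energies come first. The measure is gas-phase electronic energy, from the path's first minimum, unless noted. The neural network potential OrbMol v2 yielded both energies and geometries. Between reactant and product, this step shows a reaction energy that comes to -14.3 kcal/mol from start to end of the path. How high is the saddle point? The calculation finds a 23.6 kcal/mol barrier. The blind forecast of 17.0 kcal/mol for the barrier came out 6.6 kcal/mol too low. The path was followed from one initial conformer.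

The geometry is the next matter. The bond orders are Wiberg's, from GFN2-xTB. The two bonds that form and break show a bond order of 0.45 for C3-O4 in the transition structure and a bond order of 0.34 for C1-N6. Within the allyl unit, the saddle point has a bond order of 1.49 for C9-C1 and a bond order of 1.42 for C3-C9. Taken together, the bond orders place the saddle later than the early structure that the forecaster pictured. Turning to lengths, the breaking bond has C1-N6 at 1.51 Å at the start of the path, set beside C1-N6 of length 2.01 Å at the transition state. The forecast of 1.95 Å for C1-N6 ended up 0.06 Å too short. On the oxygen side, the optimised structures show C3-O4 of length 1.94 Å in the transition state, set beside C3-O4 at 1.43 Å at the product end of the path. The blind guess of 2.12 Å for C3-O4 at the saddle ended up 0.18 Å too long. The potential approximates ωB97M-V with def2-TZVPD. One shift fitted to DFT on like steps lowered the energy of the saddle point by three tenths of a kcal/mol.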